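`N#Cc1cccc(/[N:5]=[CH:8]/[CH:7]=[CH:3]\[CH3:4])c1`

The bonds to be made and broken sit at H4 in `N#Cc1cccc(/[N:5]=[CH:8]/[CH:7]=[CH:3]\[CH3:4])c1>>N#Cc1cccc([NH:5]/[CH:8]=[CH:7]\[CH:3]=[CH2:4])c1`: H4-N5 forms and H4-C4 breaks. The step drawn here, read from left to right, is a [1,5] sigmatropic shift of hydrogen from a methyl group, cis to the imine carbon and facing the lone pair of nitrogen, to the nitrogen of a 1-azadiene, giving a dienamine. The starting molecule is an imine. N5 is double-bonded to C8 and carries a benzene ring, which has a cyano group meta to N5. C8 bears one hydrogen and is joined to C7, and C7 is double-bonded to C3; C7 and C3 each bear one hydrogen. C3 also holds the methyl carbon C4, and H4 is one of the three hydrogens on C4. N5 has no hydrogen in this structure. The drawn double bonds alternate along the chain from N5 to C3, and C4 stands at its end. In the product, N5 bears the former H4 alongside the benzene ring and C8, and C4 is a methylene end with two hydrogens. C4-C3 rises to a double bond and C7-C8 rises to a double bond. C3-C7 drops to a single bond and C8-N5 drops to a single bond. Electronic energies in the gas phase, barriers from the reactant at its lowest located minimum; both levels on geometries from B3LYP-D3(BJ)/def2-SVP. This step's barrier reads 26.2 kcal/mol at B3LYP-D3(BJ)/def2-SVP and 30.8 kcal/mol at ωB97M-V/def2-TZVP, a move by +4.6 kcal/mol. The moves of 193 steps computed alike in its class have the median +4.1 kcal/mol; between +3.4 kcal/mol and +4.7 kcal/mol fall eight of ten moves: this step lies inside that span. What carries over to a next step computed alike is the barrier at B3LYP-D3(BJ)/def2-SVP plus the class's median, with an allowance of 0.7 kcal/mol, as an estimate of the barrier at ωB97M-V/def2-TZVP: in the class itself that held for eight of ten or more of the steps. Taken as it is, this step's barrier at B3LYP-D3(BJ)/def2-SVP misses the one at ωB97M-V/def2-TZVP by 4.6 kcal/mol; the median puts the sum at 30.3 kcal/mol, a distance of 0.5 kcal/mol: within the allowance. This step belongs to the 193 steps counted.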